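`Br/[CH:7]=[CH:5]/[CH2:6][O:2][CH:4]=[CH2:1]`

Let me trace the ring in which the bonds change. I walk it atom by atom: C1, C4, O2, C6, C5, C7, and back to C1. At the saddle point these reacting atoms form a ring of six, and its shape is a boat.

The starting molecule is `Br/[CH:7]=[CH:5]/[CH2:6][O:2][CH:4]=[CH2:1]`. A vinyl group, C1 and C4, hangs on O2. On the other side of O2 comes the methylene C6, then the double bond C5-C7, and C7 carries the bromine. Now I go through the bonds. C1-C7 forms. O2-C6 breaks. C4-O2 rises to a double bond, which gives the aldehyde. C6-C5 rises to a double bond, which gives the new vinyl end. C1-C4 drops to a single bond. C5-C7 drops to a single bond. I write the product as `Br[C@H:7]([CH2:1][CH:4]=[O:2])[CH:5]=[CH2:6]`. C7 is now a stereocentre, with the bromine, C1 and C5 on it. One bond forms and one bond breaks. That settles the step.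

Next I need energies, and for that a convention. Here it is: barriers are counted from the reactant at its lowest located minimum; unless something else is named they are given in electronic energy, in the gas phase, at B3LYP-D3(BJ)/def2-SVP. The saddle point and the minima on both sides were optimised at B3LYP-D3(BJ)/def2-SVP. Every other level is a single point on those structures.

What is open? How high is the barrier at the level of the geometries? What do the other two levels give for it? And how does the reaction energy come out at each?

I start with the level of the geometries. For the climb the calculation gives a barrier of 33.1 kcal/mol in electronic energy above the reactant at its lowest located minimum at B3LYP-D3(BJ)/def2-SVP in the gas phase. Across the step I note a reaction energy of -17.7 kcal/mol in electronic energy between the separate, relaxed molecules of the two sides at B3LYP-D3(BJ)/def2-SVP in the gas phase.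

I keep the basis set and take the next level by name. Here I find a barrier of 36.7 kcal/mol in electronic energy above the reactant at its lowest located minimum at PBE0-D3(BJ)/def2-SVP//B3LYP-D3(BJ)/def2-SVP in the gas phase. As for the shift, set against B3LYP-D3(BJ)/def2-SVP, PBE0-D3(BJ)/def2-SVP//B3LYP-D3(BJ)/def2-SVP raises the barrier, counted from the reactant at its lowest located minimum, by 3.6 kcal/mol, both in electronic energy in the gas phase. The two sides are separated by a reaction energy of -18.1 kcal/mol in electronic energy between the separate, relaxed molecules of the two sides at PBE0-D3(BJ)/def2-SVP//B3LYP-D3(BJ)/def2-SVP in the gas phase.

Now the third level. The computed result is a barrier of 40.9 kcal/mol in electronic energy above the reactant at its lowest located minimum at M06-2X/def2-TZVP//B3LYP-D3(BJ)/def2-SVP in the gas phase. For the two sides I get a reaction energy of -15.3 kcal/mol in electronic energy between the separate, relaxed molecules of the two sides at M06-2X/def2-TZVP//B3LYP-D3(BJ)/def2-SVP in the gas phase. One shift remains: set against B3LYP-D3(BJ)/def2-SVP, M06-2X/def2-TZVP//B3LYP-D3(BJ)/def2-SVP raises the barrier, counted from the reactant at its lowest located minimum, by 7.8 kcal/mol, both in electronic energy in the gas phase.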